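Consider first what the forecaster had in front of it: the structures of the two molecules, the bonds that change, the level of theory, the medium and the questions asked. It had no computed number of any kind, neither an energy nor a length nor a bond order. The step as drawn runs `O=[N+]([O-])/[CH:5]=[CH:4]/[CH:3]=[CH2:2].C=CC(=O)[CH:6]=[CH2:7]>>C=CC(=O)[C@H:6]1[C@H:5]([N+](=O)[O-])[CH:4]=[CH:3][CH2:2][CH2:7]1`. As drawn, from left to right, this step is a Diels-Alder reaction. Partner A is `[CH2:2]=[CH:3]/[CH:4]=[CH:5]/[N+](=O)[O-]`, which bears C2, C3, C4 and C5, and partner B is `C=CC(=O)[CH:6]=[CH2:7]`, which bears C6 and C7. Reading the drawing, C2 and C7 are unsubstituted methylene ends, C5 bears the nitro group and C6 bears the carbonyl group, which carries a further vinyl group. C2-C7 and C5-C6 form, so a six-membered ring closes, and the nitro and carbonyl groups end up on neighbouring ring carbons. In that ring C3-C4 rises to a double bond, while C2-C3, C4-C5 and C7-C6 each drop to a single bond.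

From these drawings the forecaster reasoned that both partners were electron-poor. The forecaster reasoned that the nitro group would drain electron density from partner A and that the ketone would do the same to partner B. To the forecaster the orbital pairing would therefore be mismatched. It thought this mismatch would raise the barrier. It guessed a figure for the enthalpy barrier from that reasoning. The two forming bonds were expected to be quite unequal. The forecaster reasoned that C5-C6 would join two substituted and depleted carbons. It expected the largest frontier coefficients on the unsubstituted ends C2 and C7. The forecaster concluded that C2-C7 would be considerably further developed at the transition state than C5-C6. It guessed one definite length for each bond. The forecaster reasoned that an average of the two partial bonds would put the structure midway between separated reactants and product. It expected a central transition state.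

The optimised transition state carries a single imaginary frequency of 416i cm-1, and there the reacting atoms form a ring of six atoms in an exo arrangement with the carbonyl group s-cis. Between C2 and C7 the structure has C2-C7 measuring 2.08 Å at the transition state, against C2-C7 measuring 1.53 Å at the product end of the path. The blind forecast of 2.08 Å for C2-C7 at the transition state is exactly the calculated value and counts as a hit. Between C5 and C6 it has C5-C6 measuring 2.50 Å, against C5-C6 measuring 1.54 Å at the product end of the path. The blind forecast of 2.50 Å for C5-C6 at the transition state is exactly the calculated value and counts as a hit.

Bond orders give a second measure of these contacts, and by bond order is meant the Wiberg bond order in the IAO basis, by charge the IAO charge, at B3LYP-D3(BJ)/def2-SVP. At the saddle point the two forming bonds carry a C2-C7 bond order of 0.44 at the transition state and a C5-C6 bond order of 0.23. C2-C7 has covered 44% of the way to its product bond order, and C5-C6 has covered 23% of the way to its product bond order. The two forming bonds have made 33% of their change in bond order on average. The blind forecast that the transition state would be central does not hold: this is an early transition state. At the transition state, C2-C7 is further along than C5-C6. The imaginary mode divides its motion between the same two contacts: C2-C7 makes up 74% of the stretching of the two forming bonds in the imaginary mode, and C5-C6 makes up 26% of the stretching of the two forming bonds in the imaginary mode. The same structure shows a synchronicity of 0.70 at the transition state. Inside partner A, the transition state has a C3-C4 bond order of 1.37 at the transition state, a C2-C3 bond order of 1.44 and a C4-C5 bond order of 1.51. Partner B has a C7-C6 bond order of 1.47. Along the path the bonds change in one stage.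

For the energies, unless something else is named, an energy here is an enthalpy at B3LYP-D3(BJ)/def2-TZVP on geometries from B3LYP-D3(BJ)/def2-SVP in the gas phase, and a barrier is counted from the separated molecules. Of the two possible pairings of frontier orbitals, the gap from the HOMO of partner B to the LUMO of partner A at B3LYP-D3(BJ)/def2-SVP, 4.1 eV, is smaller than the gap from the HOMO of partner A to the LUMO of partner B at B3LYP-D3(BJ)/def2-SVP, 5.3 eV. The step as a whole comes with a reaction energy of -34.6 kcal/mol in enthalpy between the separate, relaxed molecules of the two sides at B3LYP-D3(BJ)/def2-TZVP//B3LYP-D3(BJ)/def2-SVP in the gas phase. The next question is what each partner pays to reach the transition state. The 18.0 kcal/mol of electronic energy to distort partner A, the 8.5 kcal/mol of electronic energy to distort partner B and the electronic interaction energy of -19.2 kcal/mol between them add up to the barrier of 7.3 kcal/mol in electronic energy above the separated molecules at B3LYP-D3(BJ)/def2-SVP in the gas phase. Between the two partners, the electronic distortion energy of partner B at B3LYP-D3(BJ)/def2-SVP in the gas phase, 8.5 kcal/mol, is smaller than that of partner A, 18.0 kcal/mol. The climb to the saddle point comes out as a barrier of 12.5 kcal/mol in enthalpy above the separated molecules at B3LYP-D3(BJ)/def2-TZVP//B3LYP-D3(BJ)/def2-SVP in the gas phase. The blind forecast of 24.5 kcal/mol for the barrier in enthalpy above the separated molecules at B3LYP-D3(BJ)/def2-TZVP//B3LYP-D3(BJ)/def2-SVP in the gas phase lies 12.0 kcal/mol over the calculated value. For steps of this kind the more reliable ωB97M-V/def2-TZVP puts the reaction energy about 10 kcal/mol lower than B3LYP-D3(BJ)/def2-TZVP does, which would make it about -45 kcal/mol in enthalpy for this step. For steps of this kind ωB97M-V/def2-TZVP puts the barrier about 3 kcal/mol higher than B3LYP-D3(BJ)/def2-TZVP does.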